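`FC(F)(F)[C:6]#[N+:4][O-:9].COC(=O)[C:8](C(F)F)=[O:3]`

Student: What does swapping the vinyl group on C6 for a trifluoromethyl group do to this reaction?

Tutor: Begin with the ring of five atoms in which the bonds change: C6, N4, O9, C8 and O3. The trifluoromethyl member is drawn as `FC(F)(F)[C:6]#[N+:4][O-:9].COC(=O)[C:8](C(F)F)=[O:3]>>COC(=O)[C@@:8]1(C(F)F)[O:9][N:4]=[C:6](C(F)(F)F)[O:3]1`, and the vinyl member as `C=C[C:6]#[N+:4][O-:9].COC(=O)[C:8](C(F)F)=[O:3]>>C=C[C:6]1=[N:4][O:9][C@@:8](C(=O)OC)(C(F)F)[O:3]1`. On one side of each drawing, C6 is triple-bonded to N4, and N4 carries O9. On the other side, C8 is double-bonded to O3 and bears the ester group and a difluoromethyl group. Two bonds form, C6-O3 and O9-C8, and these close the ring. O3-C8 drops to a single bond, and C6-N4 drops to a double bond.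

The two reactions differ in one group, and that group stands on C6. C6 is itself an atom that gains a bond, so the change sits directly on the reacting ring and not further off. That leaves several open questions. How high is the barrier in each member? How far has each new bond come at the transition state? What charge sits on the two ends of the new bond at C6? Where does each reaction end?

Take the barrier to begin with. Unless something else is named, barriers are counted from the separated molecules and given in electronic energy, in the gas phase, at ωB97M-V/def2-TZVP//B3LYP-D3(BJ)/def2-SVP. In the calculation, going from the vinyl member to the trifluoromethyl member raises the barrier in electronic energy above the separated molecules at ωB97M-V/def2-TZVP//B3LYP-D3(BJ)/def2-SVP in the gas phase by 5.7 kcal/mol, from 3.1 kcal/mol to 8.8 kcal/mol.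

Now look at the two transition states. Bond orders are Wiberg bond orders in the IAO basis and charges are IAO charges, at B3LYP-D3(BJ)/def2-SVP. The group stands on C6. The bond to ask about is therefore C6-O3, and then O9-C8. How evenly do these two bonds change in each member? At the transition state of the trifluoromethyl member, C6-O3 and O9-C8 are about equally far along, and O9-C8 and C6-O3 are about equally far along at the transition state of the vinyl member. Where does the saddle point lie on the path? Here the transition state is early in both members. Setting the two members side by side, the two members are about the same in the share of its change in bond order that C6-O3 has made, the share of its change in bond order that O9-C8 has made, the charge on O9 and the charge on C8, all at the transition state.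

Next, turn to the two ends of C6-O3. On the carbon, the charge on C6 at the transition state of the vinyl member, 0.20 e, is more positive than that at the transition state of the trifluoromethyl member, 0.11 e. On the oxygen, the charge on O3 at the transition state of the trifluoromethyl member, -0.35 e, is more positive than that at the transition state of the vinyl member, -0.39 e.

Then there is the far end of the path, where the ring is complete. For the two products, the reaction energy in electronic energy between the separate, relaxed molecules of the two sides at ωB97M-V/def2-TZVP//B3LYP-D3(BJ)/def2-SVP in the gas phase for the vinyl member, -45.4 kcal/mol, and that for the trifluoromethyl member, -45.1 kcal/mol, are about the same.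

Last comes the pair of barriers once more, from the method that supplied the geometries: the barrier in electronic energy above the separated molecules at B3LYP-D3(BJ)/def2-SVP in the gas phase for the trifluoromethyl member, 6.2 kcal/mol, is higher than that for the vinyl member, 0.6 kcal/mol.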